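Two bonds are at stake in `CS[C:7]([CH2:1][O:8][CH:5]=[CH2:3])=[CH2:6]>>CS[C:7](=[CH2:1])[CH2:6][CH2:3][CH:5]=[O:8]`: C3-C6 forms and O8-C1 breaks. Every other bond between the labelled atoms survives, some of them with a new order.

Where do the ends of the new bond lie in the reactant? C6 is the methylene end of the double bond between C6 and C7, and C3 is the methylene end of the double bond between C3 and C5. C7 carries C1, C1 carries O8, and O8 carries C5, so the reactant holds an open chain of six atoms: C6, C7, C1, O8, C5, C3. C6 and C3 are its two ends, so the new bond joins end to end. O8-C1 is the middle bond of that chain.

What becomes of the two double bonds? C7-C6 drops to a single bond, and C1-C7 rises to a double bond. C1 is a methylene end in the product. On the other side of the chain, C3-C5 drops to a single bond, and C5-O8 rises to a double bond. C5 is the carbon of an aldehyde in the product.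

What stays as it was? The methylthio group stands on C7 on both sides of the arrow. Neither side bears a formal charge. The product is an open chain as well, with C6 and C3 as two adjacent methylene groups between C7 and C5.

What shape do the atoms take between these two structures? At the saddle point the reacting atoms form a ring of six atoms, and that ring is a boat. Both C3-C6 and O8-C1 are edges of that ring, with C7 between C6 and C1 on one side and C5 between C3 and O8 on the other.

No structure was relaxed in a solvent: each number there rests on single points at the gas-phase geometries and is set against the gas phase; energies are electronic, at B3LYP-D3(BJ)/def2-SVP, the barrier counted from the minimum at the reactant end of the path; 0.5 kcal/mol or less counts as about the same. The calculation finds a barrier of 30.1 kcal/mol in the gas phase.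

The conductor-like model lowers the barrier by 0.8 kcal/mol in acetonitrile and lowers it by 0.5 kcal/mol in toluene: the second counts as about the same as in the gas phase. SMD lowers the barrier by 0.9 kcal/mol in acetonitrile and lowers it by 0.8 kcal/mol in toluene. The conductor-like model and SMD lie within 0.5 kcal/mol of each other in the barrier, for each solvent.

Charges are IAO charges. The labelled atoms as drawn are C1, C3, C5, C6, C7 and O8, the six atoms of the chain in the reactant: at them C3-C6 forms, O8-C1 breaks, C5-O8 rises to a double bond, C1-C7 rises to a double bond, C3-C5 drops to a single bond and C7-C6 drops to a single bond. At the transition state the labelled atoms bear 0.12 e more charge, signs aside, than at the reactant end of the path. Of every 100 steps computed alike whose labelled atoms bear over 0.10 e more charge, signs aside, at the transition state, acetonitrile in the conductor-like model lowers the barrier in 64, leaves it about the same in 21 and raises it in 15: this step is one of the 64 with the lower barrier; in SMD acetonitrile lowers this step's barrier.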